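`C=C/[CH:5]=[CH:1]\[CH:4]=[C:3](\C(F)(F)F)[CH2:6]C(=O)OC`

C6 is a methylene carbon: it carries two hydrogens, one of them named H6, and the methyl ester group. Its neighbour C3 bears the trifluoromethyl group. C3 is double-bonded to C4, C4 is singly bonded to C1, C1 is double-bonded to C5, and C5 carries one hydrogen and a vinyl group. The step as drawn is `C=C/[CH:5]=[CH:1]\[CH:4]=[C:3](\C(F)(F)F)[CH2:6]C(=O)OC>>C=C[CH2:5]/[CH:1]=[CH:4]\[C:3](C(F)(F)F)=[CH:6]\C(=O)OC`. The step drawn here, read from left to right, is a [1,5]-sigmatropic hydrogen shift. H6-C5 forms and H6-C6 breaks. C6-C3 rises to a double bond, C4-C1 rises to a double bond, C3-C4 drops to a single bond and C1-C5 drops to a single bond. The ester group ends up on a carbon of the new double bond, and C5 ends up with two hydrogens beside the untouched vinyl group.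

The saddle point, which has the ester carbonyl s-trans to the forming C6-C3 double bond, and the minima on both sides were optimised at B3LYP-D3(BJ)/def2-SVP, and every other level here is a single point on those geometries. How high is the barrier to this hydrogen shift at each level, and how large is the energy gap between the two sides? How far apart do the levels lie for this one saddle point?

What follows is electronic energy at B3LYP-D3(BJ)/def2-SVP in the gas phase wherever nothing else is named, with each barrier counted from the reactant at its lowest located minimum. The hydrogen shift from C6 to C5 faces a 41.8 kcal/mol barrier in electronic energy above the reactant at its lowest located minimum at B3LYP-D3(BJ)/def2-SVP in the gas phase. The first single point on those geometries gives a 42.4 kcal/mol barrier in electronic energy above the reactant at its lowest located minimum at B3LYP-D3(BJ)/6-31G(d)//B3LYP-D3(BJ)/def2-SVP in the gas phase. The second brings a 43.4 kcal/mol barrier in electronic energy above the reactant at its lowest located minimum at M06-2X/6-31G(d)//B3LYP-D3(BJ)/def2-SVP in the gas phase. The third single point comes to a 44.1 kcal/mol barrier in electronic energy above the reactant at its lowest located minimum at ωB97X-D/6-311+G(d,p)//B3LYP-D3(BJ)/def2-SVP in the gas phase.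

Now the two ends of the path, `C=C/C=C\C=C(/CC(=O)OC)C(F)(F)F` and `C=CC/C=C\C(=C\C(=O)OC)C(F)(F)F`. At the level of the geometries, the calculation places between them a 13.4 kcal/mol reaction energy in electronic energy between the separate, relaxed molecules of the two sides at B3LYP-D3(BJ)/def2-SVP in the gas phase. The first single point yields a 12.5 kcal/mol reaction energy in electronic energy between the separate, relaxed molecules of the two sides at B3LYP-D3(BJ)/6-31G(d)//B3LYP-D3(BJ)/def2-SVP in the gas phase. The second yields a 10.7 kcal/mol reaction energy in electronic energy between the separate, relaxed molecules of the two sides at M06-2X/6-31G(d)//B3LYP-D3(BJ)/def2-SVP in the gas phase. The third comes out at an 11.2 kcal/mol reaction energy in electronic energy between the separate, relaxed molecules of the two sides at ωB97X-D/6-311+G(d,p)//B3LYP-D3(BJ)/def2-SVP in the gas phase.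

What remains is the step from each barrier to the one at the level of the geometries, taken in the same order. To begin with, set against B3LYP-D3(BJ)/def2-SVP, B3LYP-D3(BJ)/6-31G(d)//B3LYP-D3(BJ)/def2-SVP moves the barrier, counted from the reactant at its lowest located minimum, by 0.6 kcal/mol, which counts as about the same, both in electronic energy in the gas phase. Next, set against B3LYP-D3(BJ)/def2-SVP, M06-2X/6-31G(d)//B3LYP-D3(BJ)/def2-SVP raises the barrier, counted from the reactant at its lowest located minimum, by 1.6 kcal/mol, both in electronic energy in the gas phase. Finally, set against B3LYP-D3(BJ)/def2-SVP, ωB97X-D/6-311+G(d,p)//B3LYP-D3(BJ)/def2-SVP raises the barrier, counted from the reactant at its lowest located minimum, by 2.3 kcal/mol, both in electronic energy in the gas phase.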